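Question: for the step `COC(=O)c1[nH]c2ccc(OC)cc2c1[S@+]([O-])c1cc(OC)c(OC)c(OC[CH:2]=[CH2:4])[c:1]1>>COC(=O)c1[nH]c2ccc(OC)cc2c1[S@+]([O-])c1cc(OC)c(OC)c2[c:1]1[C@@H:2]([CH2:4])CO2`, how long is the forming bond at the saddle point, and how high is the barrier?

C1 is a ring carbon that carries the unpaired electron. One neighbour of C1 bears the allyloxy chain, and the other bears the sulfinyl group. The chain is joined to the ring through an ether oxygen and one methylene group. C2 is the internal alkene carbon of this chain, and C4 is its terminal methylene end. The drawing shows a five-membered ring closure by an aryl radical onto an allyl group. The bond C2-C1 forms, C4-C2 drops to a single bond, and in the product the unpaired electron sits on C4.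

The forecaster reasoned that the aryl radical would be very reactive, with its unpaired electron in an in-plane orbital. A step that gains a strong carbon-carbon bond at the cost of a pi bond should be strongly exothermic. The electronic barrier should be small. The forecaster argued that freezing the rotations of the allyl chain would add an entropy cost. The forecaster pictured an early transition state. That should leave the forming bond long, and the tight tether should keep it from growing much longer.

The optimised transition state has C2-C1 of length 2.37 Å in the transition state and a C4-C2 distance of 1.34 Å in the transition structure. The guess of 2.30 Å for C2-C1 turned out 0.07 Å too short. For the alkene bond, the reactant has a C4-C2 separation of 1.32 Å in the path's first minimum and the product has C4-C2 of length 1.49 Å in the path's last minimum. The new ring bond in the product shows C2-C1 measuring 1.52 Å at the path's end.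

Now the energies. Coordinates and energies rest on OrbMol v2, which is a neural network potential. Values are gas-phase free energy (1 atm, 298 K, low modes after Grimme), measured from the path's first minimum. This ring closure has a barrier of 3.6 kcal/mol. The blind forecast of 6.5 kcal/mol for the barrier turned out 2.9 kcal/mol too high. For the step as a whole, the computation gives a reaction energy that comes to -33.7 kcal/mol from the first minimum to the last. The path started from a single starting conformer. The potential was built to copy ωB97M-V with def2-TZVPD.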